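`O=[N+]([O-])c1ccc([C@H]2C[C:6](=[O:5])c3cc(Br)cc(Br)c3N2)cc1.[IrH+:4]<-1<-2<-3<-4<-5(<-[c]6(C)[c]2([c-]5([c]4(C)[c]63C)C)C)[N:7](S(c2ccc(cc2)C)(=O)=O)CC[NH2:3]1`

You asked what this step does, and I begin with what stays put. On both sides you find the nitrophenyl group, the pair of bromines on the fused benzene ring, the ring nitrogen with its hydrogen, the ring of methylated carbons on iridium, and the ethylene chain that joins N3 to N7, which carries the tosyl group. Here is the whole step, with the ketone and the iridium hydride at the start and the alcohol and the iridium amido complex at the end: `O=[N+]([O-])c1ccc([C@H]2C[C:6](=[O:5])c3cc(Br)cc(Br)c3N2)cc1.[IrH+:4]<-1<-2<-3<-4<-5(<-[c]6(C)[c]2([c-]5([c]4(C)[c]63C)C)C)[N:7](S(c2ccc(cc2)C)(=O)=O)CC[NH2:3]1>>O=[N+]([O-])c1ccc([C@H]2C[C@@H:6]([OH:5])c3cc(Br)cc(Br)c3N2)cc1.[Ir+:4]<-1<-2<-3<-45([NH:3]CC[N:7]5S(=O)(=O)c5ccc(C)cc5)<-[c]5(C)[c]1(C)[c-]4(C)[c]2(C)[c]35C`.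

What happens here is the reduction of a carbonyl group by an iridium hydride and the amine bound beside it. Read the labels first: H4 is the hydride on Ir4, H3 is the proton on N3, and that nitrogen carries another hydrogen as well. O5 is double-bonded to C6, and C6 sits in the ring that also holds the ring nitrogen and the carbon bearing the nitrophenyl group. In the drawing C6-H4 and O5-H3 form, and Ir4-H4 and N3-H3 break. The neural network potential OrbMol v2 supplied the structures and energies. The ligands on Ir4 at the start include pentamethylcyclopentadienyl and a tosylated ethylenediamine. The charges drawn on the metal and on its ring cancel, and the complex is neutral. The two molecules lie together as one complex at the start and at the end. On the end side, C6 carries the former H4 and a drawn configuration, O5 carries the former H3, and N3 keeps its other hydrogen.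

The drawing leaves the timing open. Do the hydride and the proton travel in step, and how far along is each at the saddle point? At the transition state the hydride lies nearer to carbon than to the metal but still bridges both, and the proton is on the move. Before the step Ir4-H4 is 1.58 Å, at the saddle point 1.92 Å, and C6-H4 is 1.21 Å in the transition structure and 1.10 Å after the step. N3-H3 is 1.02 Å before the step and 1.17 Å in the transition structure. O5-H3 is 0.98 Å after the step. No length is given for O5-H3 in the transition state, where the method is less certain. What path does the proton take between N3 and O5? The angle N3-H3-O5 is 167° in the transition state. What happens to the link between carbon and oxygen? O5-C6 is 1.22 Å before the step, 1.33 Å at the saddle and 1.40 Å after the step. Does the metal change its hold on its nitrogens? Before the step Ir4-N3 is 2.15 Å, at the saddle point 2.09 Å, after the step 1.99 Å. Before the step Ir4-N7 is 2.16 Å, at the transition state 2.09 Å, after the step 2.02 Å.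

Now, what does the whole step cost? OrbMol v2 approximates ωB97M-V/def2-TZVPD; a small network trained at this level on like steps corrected the electronic energies. Zero-point energy is missing from the electronic energies, and a hydrogen moves in this step. Counting starts at the starting form, in gas-phase electronic energy. The path passes through a saddle point 17.3 kcal/mol above the start. The start is one located arrangement of the partners, in one conformer, which need not be the lowest. The step ends 7.5 kcal/mol above its start, and that leaves 9.8 kcal/mol for the reverse step.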